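Take this reaction, `[CH:4]#[N+:1][S-:9].CN(C)C(=O)[CH:8]=[C:6](C)C>>CN(C)C(=O)[C@@H:8]1[CH:4]=[N:1][S:9][C:6]1(C)C`, and begin with what sits on the reacting atoms. What do you see on the nitrile sulfide, `[CH:4]#[N+:1][S-:9]`? C4 bears one hydrogen, and its other bonds all go to N1. N1 stands in the middle of the chain with a formal plus charge. S9 closes the chain at the other end with a formal minus charge, and it bears no substituent. Now turn to the alkene, `C[C:6](C)=[CH:8]C(=O)N(C)C`. C8 bears one hydrogen and the dimethylamide group, joined through its carbonyl carbon. C6 bears two methyl groups and no hydrogen. The two ends of this double bond therefore carry different groups, and you should keep track of which is which.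

As drawn, from left to right, this step is a 1,3-dipolar cycloaddition of a nitrile sulfide to an alkene.

What has to change on the way to the product, `CN(C)C(=O)[C@@H:8]1[CH:4]=[N:1][S:9][C:6]1(C)C`? Read the labels across the arrow. In the product, C4 is bonded to C8, so the C4-C8 bond forms. S9 is bonded to C6, so the S9-C6 bond forms. That makes two new bonds, one at each end of the chain. Does anything break? As drawn, nothing does. The C4-N1 bond drops from a triple to a double bond, and the C8-C6 bond drops to a single bond. Nitrogen and sulfur stay bonded to each other throughout.

Now look at the ring. It has five atoms: three carbons, one nitrogen and one sulfur. Where have the groups gone? The dimethylamide group is still on C8, which keeps its hydrogen and now has C4 and C6 as neighbours in the ring. The two methyl groups are still on C6, which now has S9 and C8 as its ring neighbours. C4 keeps its hydrogen and sits between C8 and N1. So the carbon with the amide group ends up bonded to the carbon end of the nitrile sulfide, and the carbon with the two methyl groups ends up bonded to the sulfur end. The formal charges on N1 and S9 have gone, and the product is drawn neutral.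

A bond's progress is the share made of its change in Wiberg bond order from end to end of the path; the energies, electronic, in the gas phase, at B3LYP-D3(BJ)/def2-SVP, count from the complex of the two partners. 13.6 kcal/mol up to the saddle point, -31.2 kcal/mol from end to end of the path. The saddle point has C4-C8 at 2.22 Å (bond order 0.29) and S9-C6 at 2.80 Å (bond order 0.25). There the two forming bonds have come 28% of their way on the mean; in its class, 410 steps computed alike, the median is 27% and eight of ten lie between 22% and 32%: this step lies inside that span. These steps split at their median reaction energy, -33.6 kcal/mol: the more downhill half has its saddle points at a median of 26%, the other half at 29%: in this class the bonds have come less far at the saddle points of the more downhill steps; this step is of the less downhill half. Three classes computed alike, in the order of their median reaction energies, each with that median and with the median of how far the bonds have come at its saddle points: this step's own class, 410 steps: -33.6 kcal/mol, 27%; 45 steps of the kind a 1,3-dipolar cycloaddition of an azimine to an alkene: -26.9 kcal/mol, 39%; 34 steps of the kind a [2+2] cycloreversion of a beta-lactam to an alkene and an isocyanate: +13.8 kcal/mol, 66%. On the same geometries the more reliable ωB97M-V/def2-TZVP gives this step a reaction energy of -40.3 kcal/mol. At ωB97M-V/def2-TZVP the median reaction energy for this step's class would be about -44 kcal/mol in place of -33.6 kcal/mol.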